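Faced with `c1(ccc(cc1)OC)/C=C/c1nc2ccccc2[c:2]([Cl:1])n1.C1C[NH:9]CC1>>c12ccccc1nc(n[c:2]2[NH+:9]1CCCC1)/C=C/c1ccc(OC)cc1.[Cl-:1]`, the forecaster thought that C2 should be strongly activated. The step is an attack of a neutral amine at a heteroaryl carbon that bears chlorine. The substrate is built on two fused six-membered rings, one of them holding two nitrogens. Chlorine sits on C2 of that ring. The pyrrolidine is a five-membered ring with one nitrogen. Its nitrogen, N9, carries one hydrogen, and the product as drawn keeps that hydrogen on N9. C2-N9 forms and C2-Cl1 breaks. The products are an ammonium ion, with a positive formal charge on N9, and chloride.

The forecaster reasoned that both ring nitrogens could take up negative charge, since C2 stood beside one of them and para-like to the other. The main difficulty was expected to be the gas phase. Two neutral partners would have to separate charge with no base to remove the proton from N9. The forecaster reasoned that a strong bond to the ring would be needed before chloride could leave. It expected C2-N9 at the transition state to be somewhat longer than a finished bond to a cationic nitrogen. C2-Cl1 should be clearly stretched there, on a carbon that had become nearly tetrahedral. The forecaster judged that ring activation would offset the electronic cost of separating charge. The proton on N9 was thought to lean towards Cl1 in a weak contact that should help the departing chloride. The forecaster reasoned that the free energy correction should add little, since the partners would be associated.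

Behind the energies and geometries stands the neural network potential OrbMol v2. Barriers start from the partners' complex, in gas-phase free energy (low modes treated after Grimme, at 298 K and 1 atm).

How high is the step? The calculation gives it a barrier that comes to 17.2 kcal/mol. The blind guess of 27.0 kcal/mol for the barrier came out 9.8 kcal/mol too high. The step also carries a -10.7 kcal/mol reaction energy from start to end of the path, the products lying together as an ion pair. The barrier counts from one conformer and arrangement of the partners, and a lower one is not ruled out.

Now the two bonds. GFN2-xTB gave charges and Wiberg bond orders. The new bond comes up for a look at the saddle point, which has C2-N9 at 1.77 Å in the transition structure. The guess of 1.70 Å for C2-N9 ended up 0.07 Å too short. The same structure shows a bond order of 0.53 for C2-N9. The optimised product has C2-N9 of length 1.46 Å at the path's end.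

The bond to chlorine is next, with C2-Cl1 at 1.74 Å at the path's reactant end. The saddle point has a bond order of 0.83 for C2-Cl1 in the transition structure and a C2-Cl1 distance of 1.84 Å at the saddle point. The forecast of 2.30 Å for C2-Cl1 lay 0.46 Å too long. The potential mimics ωB97M-V in def2-TZVPD. One shift fitted to DFT on related steps lowered the energy of the saddle point by three tenths of a kcal/mol.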